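Start with what the drawing of `CO[C:5](=[CH2:2])[O:1][CH2:4]/[CH:9]=[CH:3]/c1ccco1` shows. O1 links two pieces. On one side it is bonded to C5, which also carries a methoxy group and a double bond to the terminal methylene C2. On the other side it is bonded to the methylene C4, which leads through C9 to C3, and C3 carries a furan ring. C9 and C3 are joined by a double bond drawn trans.

The product `CO[C:5]([CH2:2][C@H:3](c1ccco1)[CH:9]=[CH2:4])=[O:1]` tells what has to happen. C2-C3 forms, and O1-C4 breaks. Around these two events the double bonds shift by one place. C5-O1 rises to a double bond, giving the carbonyl of a methyl ester. C4-C9 rises to a double bond, giving a terminal vinyl group. C2-C5 drops to a single bond, and C9-C3 drops to a single bond. C3 ends up as a stereocentre bearing the furan ring, the vinyl group and the chain to the ester.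

At the saddle point the six reacting atoms form a ring, and the optimised structure has it as a boat. That geometry, like the minima on both sides, was found at B3LYP-D3(BJ)/def2-SVP in the gas phase; the other levels are single points on these geometries.

Two questions are open for a chemist who wants to quote a barrier for this step. How high is it? And how much does the number depend on the level named beside it?

One convention comes ahead of the energies: unless something else is named, an energy here is an electronic energy at B3LYP-D3(BJ)/def2-SVP in the gas phase, and a barrier is counted from the reactant at its lowest located minimum.

The shifts come before the barriers. For the level that keeps the same family name, set against B3LYP-D3(BJ)/def2-SVP, B3LYP/6-31G(d)//B3LYP-D3(BJ)/def2-SVP raises the barrier, counted from the reactant at its lowest located minimum, by 1.2 kcal/mol, both in electronic energy in the gas phase. For the remaining level, set against B3LYP-D3(BJ)/def2-SVP, M06-2X/6-31G(d)//B3LYP-D3(BJ)/def2-SVP raises the barrier, counted from the reactant at its lowest located minimum, by 7.9 kcal/mol, both in electronic energy in the gas phase.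

Now the barriers themselves, in the same order of levels: with the saddle point and the minima on both sides kept as optimised at B3LYP-D3(BJ)/def2-SVP, the barrier in electronic energy above the reactant at its lowest located minimum in the gas phase comes to 21.6 kcal/mol at B3LYP-D3(BJ)/def2-SVP, 22.8 kcal/mol at B3LYP/6-31G(d) and 29.5 kcal/mol at M06-2X/6-31G(d).

What of the energy of the whole step? At the geometry's own level the calculation finds a reaction energy of -28.2 kcal/mol in electronic energy between the separate, relaxed molecules of the two sides at B3LYP-D3(BJ)/def2-SVP in the gas phase. Next in the order stands a reaction energy of -25.8 kcal/mol in electronic energy between the separate, relaxed molecules of the two sides at B3LYP/6-31G(d)//B3LYP-D3(BJ)/def2-SVP in the gas phase. The remaining single points give a reaction energy of -28.7 kcal/mol in electronic energy between the separate, relaxed molecules of the two sides at M06-2X/6-31G(d)//B3LYP-D3(BJ)/def2-SVP in the gas phase.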